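`Fc1ccc([C:9]#[N+:8][O-:4])cc1.C[C:2]#[CH:3]>>C[c:2]1[c:9](-c2ccc(F)cc2)[n:8][o:4][cH:3]1`

`O=[N+]([O-])c1cccc([C:9]#[N+:8][O-:4])c1.C[C:2]#[CH:3]>>C[c:2]1[c:9](-c2cccc([N+](=O)[O-])c2)[n:8][o:4][cH:3]1`

Taken from left to right as drawn, the one reaction is a 1,3-dipolar cycloaddition of a nitrile oxide to an alkyne and so is the other.

The 4-fluorophenyl member and the 3-nitrophenyl member share one alkyne, and each builds its ring from the same labelled atoms. The left-hand side of each reaction holds two separate molecules. One is the alkyne, whose triple bond joins C2, which carries a methyl group, to C3, which carries a hydrogen. The other is a nitrile oxide, the chain C9-N8-O4, with a triple bond between C9 and N8, a formal positive charge on N8 and a formal negative charge on O4. The right-hand side of each reaction holds a single molecule with a five-membered ring, running through C2, C9, N8, O4 and C3 and closing back on C2. This side has two bonds that the left-hand side lacks: C9-C2 and O4-C3. As drawn, no bond is gone. C9-N8 and C2-C3, triple bonds on the left-hand side, are ring bonds on the right-hand side, and the formal charges on N8 and O4 are gone. The one changed group is the aryl group on C9, a 4-fluorophenyl group in one member and a 3-nitrophenyl group in the other. On both sides of each reaction it stands directly on C9, an atom whose bonds change. Within that group, the fluorine stands on the ring carbon opposite the one bonded to C9, and the nitro group stands on a ring carbon separated from that one by one ring carbon.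

Only the medium changes; the reaction energies stay electronic and at B3LYP-D3(BJ)/def2-SVP; the same structures, those optimised in the gas phase, are used in both media; one definition serves both members: right-hand side less left-hand side, taken between the separate, relaxed molecules of the two sides; which member has the lower, that is the more negative, reaction energy is said only for differences above 1.0 kcal/mol.

The reaction energies in the gas phase are -78.0 kcal/mol (the 4-fluorophenyl member) and -80.1 kcal/mol (the 3-nitrophenyl member): a difference of 2.1 kcal/mol, and the 3-nitrophenyl member lies lower.

In a conductor-like polarizable continuum model of acetonitrile the reaction energy of the 4-fluorophenyl member is -76.3 kcal/mol and that of the 3-nitrophenyl member -77.7 kcal/mol; the two differ by 1.4 kcal/mol, with the 3-nitrophenyl member the lower.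

The 3-nitrophenyl member's reaction energy less the 4-fluorophenyl member's equals the energy of an exchange on paper, in which the 3-nitrophenyl member's reaction runs forwards and the 4-fluorophenyl member's backwards.

From the gas phase to the conductor-like model of acetonitrile, +1.7 kcal/mol is the shift of the 4-fluorophenyl member's reaction energy and +2.4 kcal/mol that of the 3-nitrophenyl member's; the difference reads -2.1 kcal/mol in the gas phase and -1.4 kcal/mol in the conductor-like model of acetonitrile and so changes by 0.7 kcal/mol.

The count for this class covers 101 pairs built from 82 reactions: signs aside, the median is 2.1 kcal/mol for a reaction energy's shift and 0.4 kcal/mol for a difference's change, and 0.9 kcal/mol bounds the change in eight pairs out of ten; 61 pairs can be ranked in the gas phase, and in the conductor-like model of acetonitrile the ranking is unchanged in 55, reversed in none and lost, as too close, in 6; this pair was itself counted.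

For a pair of the class that was not counted, the difference in the conductor-like model of acetonitrile can be put equal to the one in the gas phase, a rule that is off by 0.9 kcal/mol or less eight times out of ten; in 55 of the 61 ranked pairs the lower member stays the same; the 0.4 kcal/mol of a difference compares with 2.1 kcal/mol for a reaction energy on its own: at least double; what is measured is the change of medium, not the error of the continuum model.

Held against that rule, this pair's difference changes by 0.7 kcal/mol, within the rule's 0.9 kcal/mol; the 3-nitrophenyl member stays the lower member, in the gas phase and in the conductor-like model of acetonitrile.

How often such an estimate holds was counted on some computed cases of the class; for further cases it may hold less often.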